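In `O=C(C(F)(F)F)[CH:3]=[CH2:1].FC(F)(F)[C:10](=[O:2])[O:5][OH:4]>>O=C(C(F)(F)F)[C@H:3]1[CH2:1][O:4]1.FC(F)(F)[C:10]([OH:2])=[O:5]`, the alkene carbon C3 bears one hydrogen and a carbonyl group, and that carbonyl carbon carries a trifluoromethyl group; the other alkene carbon, C1, is a methylene end with two hydrogens. As drawn, from left to right, this step is an epoxidation of an alkene by a peracid (the Prilezhaev reaction). The alkene, `[CH2:1]=[CH:3]C(=O)C(F)(F)F`, is thus a ketone with a vinyl group on one side of its carbonyl and a trifluoromethyl group on the other. The peracid, `[O:2]=[C:10]([O:5][OH:4])C(F)(F)F`, has a trifluoromethyl group on C10; C10 has a double bond to O2 and a single bond to O5, O5 is bonded to O4, and O4 bears the hydrogen H4. O4 is the oxygen atom that passes to the alkene. It becomes bonded to both alkene carbons: C1-O4 forms, C3-O4 forms, and C1-C3 drops to a single bond. O4 gives up both of its bonds in the peracid: O4-O5 breaks and O4-H4 breaks. H4 passes to the carbonyl oxygen of the peracid, where H4-O2 forms; C10-O2 drops to a single bond, and O5-C10 rises to a double bond. No bond of the ketone carbonyl or of either trifluoromethyl group changes. The new ring of `O=C([C@H:3]1[CH2:1][O:4]1)C(F)(F)F` has three members, C1, C3 and O4, and C3, which now bears O4, is drawn as a stereocentre. The peracid leaves as `[O:5]=[C:10]([OH:2])C(F)(F)F`, trifluoroacetic acid, with O2 as its hydroxyl oxygen and O5 as its carbonyl oxygen. Both barriers are electronic energies in the gas phase, counted from the separated molecules, on geometries from B3LYP-D3(BJ)/def2-SVP. 16.4 kcal/mol at B3LYP/def2-SVP, 13.0 kcal/mol at B3LYP-D3(BJ)/def2-SVP: this step's barrier moves by -3.4 kcal/mol between the two. That move has a median of -4.3 kcal/mol in its class (149 steps computed alike) and runs from -5.4 kcal/mol to -3.5 kcal/mol in eight of ten: this step lies over the upper end of that span. For a next step of this class computed alike: add the class's median to the barrier at B3LYP/def2-SVP and allow for 1.1 kcal/mol: so near the sum came to the barrier at B3LYP-D3(BJ)/def2-SVP in eight of ten or more of these steps. This step's own sum, 12.1 kcal/mol, misses its barrier at B3LYP-D3(BJ)/def2-SVP by 0.9 kcal/mol: within the allowance.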